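`C[N:9]([CH3:7])[CH:1](N)[CH:2]=O`

Look at C1 in `C[N:9]([CH3:7])[CH:1](N)[CH:2]=O>>C/[N:9]=[CH:1]/N.O=[CH:2][CH3:7]`: it carries a hydrogen, an amino group, the dimethylamino nitrogen N9 and the formyl carbon C2. C7 is one of the two methyl carbons on N9, and the other methyl stays on N9. The amino group stays on C1, and C2 keeps its oxygen and its hydrogen. Three drawn changes tie these atoms together: C7-C2 forms, C1-C2 breaks and C7-N9 breaks. C1-N9 rises to a double bond. The atoms C7, N9, C1 and C2 make up a ring of four atoms at the transition state.

From these structures one would expect a methyl shift across such a ring to be costly. The forecaster reasoned that the methyl carbon would have to bridge two centres with a poorly directed orbital. It concluded that the cycle would offer nothing to offset that cost.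

The forecaster pictured a path in two stages. The C1-C2 bond should loosen first with help from the nitrogen lone pairs, and only then should the methyl swing from N9 to C2. The forecaster argued that positive charge should sit comfortably at C1 as that bond stretched. The forecaster thought that the growing double bond between N9 and C1 would push the methyl away. C7-N9 should therefore change before C7-C2, and the new bond to C2 should wait until C2 had become electron rich enough. The transition state should be late and should look like the products.

Now to the calculation. The level is B3LYP-D3(BJ)/def2-SVP in the gas phase and the energies are given in electronic energy, unless something else is named; a barrier is counted from the minimum at the reactant end of the path. Charges are IAO charges and bond orders are Wiberg bond orders in the IAO basis.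

The atom to watch on the climb is C7: at 23% of the stretch of the path in which the bonds change the electronic energy at B3LYP-D3(BJ)/def2-SVP in the gas phase is 64.7 kcal/mol above the minimum at the reactant end of the path, with C7-C2 at 2.34 Å (bond order 0.12), C1-C2 at 1.52 Å (0.91), C7-N9 at 2.12 Å (0.75).

Where does the transition state lie? The transition state lies at 54% of the stretch of the path in which the bonds change. The blind forecast that the transition state would be late does not hold: judged by how far the bond changes have come at the transition state, 48% on average (under 40% early, over 60% late), the transition state is central; the per cent of the stretch says where it lies on the way, which is another measure.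

How high is that saddle point? The calculation comes to a barrier of 87.6 kcal/mol in electronic energy above the minimum at the reactant end of the path at ωB97M-V/def2-TZVP//B3LYP-D3(BJ)/def2-SVP in the gas phase. The path itself has a barrier of 83.1 kcal/mol in electronic energy above the minimum at the reactant end of the path at B3LYP-D3(BJ)/def2-SVP in the gas phase. The blind forecast of 58.0 kcal/mol for the barrier in electronic energy above the minimum at the reactant end of the path at B3LYP-D3(BJ)/def2-SVP in the gas phase was 25.1 kcal/mol too low.

Do the bonds change together or one after the other? Along the path C7-N9 changes before C1-C2. The forecaster's guess that C1-C2 would loosen first therefore does not hold. The blind forecast that the path would run in two stages does not hold: the path runs in one stage. For the two bonds at the methyl carbon, the forecast that C7-N9 would change before C7-C2 along the path has the numbers leaning in its favour: they put C7-N9 ahead, though not by enough on every measure for a firm call.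

Then C1-C2 is the bond to look at: at 76% of the stretch of the path in which the bonds change the electronic energy at B3LYP-D3(BJ)/def2-SVP in the gas phase is 55.0 kcal/mol above the minimum at the reactant end of the path, with C7-C2 at 1.76 Å (bond order 0.86), C1-C2 at 1.86 Å (0.32), C7-N9 at 2.38 Å (0.02). At 76% of that stretch the path is not yet at its end: the energy there lies 64.4 kcal/mol above the minimum at the product end of the path. The step as a whole has a reaction energy of -9.4 kcal/mol in electronic energy between the minima at the two ends of the path at B3LYP-D3(BJ)/def2-SVP in the gas phase.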